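Start with the drawing. `CC(C)(C)[C@@H:5]1[CH:1]=[CH:9][CH2:7][S:8]1(=O)=O` is a five-membered ring of C5, C1, C9, C7 and S8, and S8 carries two oxygens. C5 sits next to sulfur and bears the tert-butyl group and one hydrogen. C7, on the other side of sulfur, is a plain methylene. Of the two carbons on sulfur, C5 alone has a substituent other than hydrogen. C1 and C9 hold the ring's double bond, with one hydrogen each.

One set of bond changes serves both paths. C5-S8 breaks and C7-S8 breaks. That frees sulfur dioxide, `O=S=O`. C5-C1 rises to a double bond, C9-C7 rises to a double bond, and C1-C9 drops to a single bond. The fork lies in the geometry of the diene: the Z-alkene path ends at `[CH2:7]=[CH:9]/[CH:1]=[CH:5]\C(C)(C)C`, the E-alkene path at `[CH2:7]=[CH:9]/[CH:1]=[CH:5]/C(C)(C)C`. The Z-alkene has the tert-butyl group and the vinyl group cis across C5-C1; the E-alkene has them trans.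

The forecaster reasoned that C5 would have to turn as its bond to S8 broke, and that this turn would set the geometry of C5-C1. The forecaster argued that C7 would be indifferent to the sense of turning, with only hydrogens on it. The forecaster pictured the tert-butyl group swinging outward on the E-alkene path, into open space. On the Z-alkene path the group would have to swing inward, past the departing sulfur dioxide and toward the inner hydrogen on C7. The forecaster reasoned that this inward swing would force a close contact and raise the barrier. The forecaster judged that the E-alkene path would have the lower barrier by a clear gap, with the outward turn of the tert-butyl group as the deciding factor.

Energies are given in electronic energy at ωB97M-V/def2-TZVP//B3LYP-D3(BJ)/def2-SVP in the gas phase, unless something else is named, and a barrier is counted from the reactant at its lowest located minimum. On the ordering of the paths, the blind forecast that the E-alkene path would have the lower barrier holds: the barrier in electronic energy above the reactant at its lowest located minimum at ωB97M-V/def2-TZVP//B3LYP-D3(BJ)/def2-SVP in the gas phase on the Z-alkene path, 42.0 kcal/mol, is higher than that on the E-alkene path, 31.0 kcal/mol. The blind forecast of 4.0 kcal/mol for the gap by which the E-alkene path would lie below the other, both barriers taken in electronic energy above the reactant at its lowest located minimum at ωB97M-V/def2-TZVP//B3LYP-D3(BJ)/def2-SVP in the gas phase, came out 7.0 kcal/mol too small.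

Setting the two side by side, the E-alkene path is favoured over the Z-alkene path, of the paths computed, and the barrier in electronic energy above the reactant at its lowest located minimum at ωB97M-V/def2-TZVP//B3LYP-D3(BJ)/def2-SVP in the gas phase of the E-alkene path lies 11.0 kcal/mol below that of the Z-alkene path.

Now the product side of each path, with the diene and sulfur dioxide as the end point. The reaction energy in electronic energy between the separate, relaxed molecules of the two sides at ωB97M-V/def2-TZVP//B3LYP-D3(BJ)/def2-SVP in the gas phase on the E-alkene path, 16.0 kcal/mol, is lower than that on the Z-alkene path, 20.3 kcal/mol.

Next, the transition states. The bond orders are of Wiberg's kind, in the IAO basis, at B3LYP-D3(BJ)/def2-SVP. The transition state is central in both paths. The two paths are about the same in the mean share of their change in bond order that the two breaking bonds have made, the share of its change in bond order that C7-S8 has made and the synchronicity, all at the transition state.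

Now C5-S8, the bond at the carbon with the tert-butyl group. The share of its change in bond order that C5-S8 has made at the E-alkene transition state, 58%, is smaller than that at the Z-alkene transition state, 64%. Within the E-alkene structure the two carbon-sulfur bonds can be set against each other: at the E-alkene transition state, C5-S8 and C7-S8 are about equally far along.

One more pair of barriers comes from the method that produced the geometries. The barrier in electronic energy above the reactant at its lowest located minimum at B3LYP-D3(BJ)/def2-SVP in the gas phase on the E-alkene path, 18.3 kcal/mol, is lower than that on the Z-alkene path, 27.3 kcal/mol.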